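`C/[N+:10]([CH2-:6])=[CH:8]/[C:9](C)=[O:5].C[C:1](CC#N)=[CH2:7]`

How high is the barrier of the step below, and how does the number depend on the kind of energy and on the starting point of the count?

In the dipole, an acetyl group sits on C8, next to N10, and N10 also carries a methyl group and the methylene end C6. In the alkene, C1 bears a methyl and a cyanomethyl group, while C7 is a bare methylene end. The step as drawn is `C/[N+:10]([CH2-:6])=[CH:8]/[C:9](C)=[O:5].C[C:1](CC#N)=[CH2:7]>>C[N:10]1[CH2:6][C@@:1](C)(CC#N)[CH2:7][C@@H:8]1[C:9](C)=[O:5]`. The step drawn here, read from left to right, is a 1,3-dipolar cycloaddition of an azomethine ylide to an alkene. C8-C7 and C6-C1 are the new bonds, and C7-C1 and C8-N10 each drop to a single bond. The product holds a ring of five atoms.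

The forecaster reasoned that the acetyl group would stabilize the ylide while leaving the dipole electron-rich. It thought the methylene would insulate the cyano group, so the alkene's acceptor orbital should drop only weakly. The forecaster judged the electronic match to be modest. It expected the main cost to come from building a quaternary centre at C1. For the overall change, the forecaster reasoned that two pi bonds would become two sigma bonds in a ring that should cost little. It expected a strongly exothermic trade, tempered slightly by the quaternary carbon and the lost ylide stabilization.

Now the calculation. The level is ωB97M-V/def2-TZVP//B3LYP-D3(BJ)/def2-SVP in the gas phase, the energies are given in electronic energy and a barrier is counted from the separated molecules, unless something else is named. The step has a 5.5 kcal/mol barrier above the separated molecules, in electronic energy at ωB97M-V/def2-TZVP//B3LYP-D3(BJ)/def2-SVP in the gas phase. The blind forecast of 14.0 kcal/mol for the barrier in electronic energy above the separated molecules at ωB97M-V/def2-TZVP//B3LYP-D3(BJ)/def2-SVP in the gas phase came out 8.5 kcal/mol too high.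

With zero-point energy the step shows a 7.0 kcal/mol barrier above the separated molecules, in electronic energy with zero-point energy at ωB97M-V/def2-TZVP//B3LYP-D3(BJ)/def2-SVP in the gas phase. Enthalpy brings a 6.4 kcal/mol barrier above the separated molecules, in enthalpy at ωB97M-V/def2-TZVP//B3LYP-D3(BJ)/def2-SVP in the gas phase. The free energy of activation is the difference in Gibbs free energy between the saddle point and the starting state, the quantity that fixes the rate constant in transition-state theory. The harmonic treatment yields a 20.5 kcal/mol barrier above the separated molecules, in free energy (harmonic, 1 atm) at ωB97M-V/def2-TZVP//B3LYP-D3(BJ)/def2-SVP in the gas phase. Treating the low modes after Grimme brings a 21.2 kcal/mol barrier above the separated molecules, in free energy (low modes after Grimme, 1 atm) at ωB97M-V/def2-TZVP//B3LYP-D3(BJ)/def2-SVP in the gas phase. The molar standard state then leads to a 19.3 kcal/mol barrier above the separated molecules, in free energy (low modes after Grimme, 1 M) at ωB97M-V/def2-TZVP//B3LYP-D3(BJ)/def2-SVP in the gas phase. The harmonic counterpart stands at an 18.6 kcal/mol barrier above the separated molecules, in free energy (harmonic, 1 M) at ωB97M-V/def2-TZVP//B3LYP-D3(BJ)/def2-SVP in the gas phase.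

All of these start from the separated molecules. The other zero is the complex, with a 17.1 kcal/mol barrier above the complex of the two partners, in electronic energy at ωB97M-V/def2-TZVP//B3LYP-D3(BJ)/def2-SVP in the gas phase. The same zero carries an 18.6 kcal/mol barrier above the complex of the two partners, in free energy (low modes after Grimme, 1 M) at ωB97M-V/def2-TZVP//B3LYP-D3(BJ)/def2-SVP in the gas phase. This complex is the minimum at the reactant end of the path. Counted from the complex of the two partners the barrier in electronic energy at B3LYP-D3(BJ)/def2-SVP in the gas phase is 14.6 kcal/mol higher than counted from the separated molecules. One caution: in a basis of this size each partner borrows the other's basis functions once the two are close, which lowers the complex and the transition state by a few kcal/mol against the separated molecules (basis-set superposition).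

As for where the step leads, the blind forecast of -45.0 kcal/mol for the reaction energy in electronic energy between the separate, relaxed molecules of the two sides at ωB97M-V/def2-TZVP//B3LYP-D3(BJ)/def2-SVP in the gas phase came out 11.4 kcal/mol too high. The calculation finds a -56.4 kcal/mol reaction energy between the separate, relaxed molecules of the two sides, in electronic energy at ωB97M-V/def2-TZVP//B3LYP-D3(BJ)/def2-SVP in the gas phase. The path shows a -39.6 kcal/mol reaction energy between the minima at the two ends of the path, in electronic energy at ωB97M-V/def2-TZVP//B3LYP-D3(BJ)/def2-SVP in the gas phase. Its ends also show a -30.7 kcal/mol reaction energy between the minima at the two ends of the path, in electronic energy at B3LYP-D3(BJ)/def2-SVP in the gas phase.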